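I start at the reactant end, with nothing changed yet. Two molecules lie side by side. One is `C=CC[N+:5](=[CH2:2])[O-:7]`. In it N5 carries a formal positive charge, is double-bonded to the methylene carbon C2, and holds O7, which carries the formal negative charge. An allyl group hangs on N5 and takes no part. The other molecule is `COC[CH:3]=[CH2:1]`. Its reacting piece is the terminal double bond between C3 and C1. C3 bears the methoxymethyl group. C1 is the free methylene end.

Now I read the product, `C=CC[N:5]1[CH2:2][C@@H:3](COC)[CH2:1][O:7]1`. It holds a ring made of N5, C2, C3, C1 and O7. That is five atoms. I tick off what the drawing demands. C2-C3 forms. O7-C1 forms. C2-N5 drops to a single bond. C3-C1 drops to a single bond. The formal charges on N5 and O7 are gone in the product. The methoxymethyl group ends up on the ring carbon next to C2. The reacting atoms form a ring of five at the saddle point, and its shape is endo.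

My questions are these. Does the path have a stop on the way? Where along it does the transition state lie? How do the two new bonds stand relative to each other there? How high is the climb?

I need conventions. On bonding, bond orders are Wiberg bond orders in the IAO basis. On energies, unless something else is named, an energy here is an electronic energy at B3LYP-D3(BJ)/def2-SVP in the gas phase, and a barrier is counted from the complex of the two partners.

I take the shape of the path. The path runs in one stage. That settles the stop. I move on.

I look at the two gaps that must close, carbon to carbon and oxygen to carbon, near the start of the stretch. 2% into the stretch of the path in which the bonds change, the electronic energy at B3LYP-D3(BJ)/def2-SVP in the gas phase stands at 3.6 kcal/mol above the complex of the two partners; C2-C3 is 2.75 Å long (bond order 0.06), O7-C1 is 2.52 Å long (0.08).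

Next I want the top. I ask where it lies. In the calculation, the transition state lies at 50% of the stretch of the path in which the bonds change. I want the two gaps at that very place. 50% into the stretch of the path in which the bonds change, the electronic energy at B3LYP-D3(BJ)/def2-SVP in the gas phase stands at 12.9 kcal/mol above the complex of the two partners; C2-C3 is 2.17 Å long (bond order 0.40), O7-C1 is 2.09 Å long (0.38). How do the two new bonds compare there? At the transition state, C2-C3 and O7-C1 are about equally far along. I also ask how the saddle point is graded by the bonds themselves. Judged by how far the bond changes have come, the transition state is early.

I note where each new bond passes its own midpoint. C2-C3 reaches half of its change at 56% of the stretch of the path in which the bonds change. O7-C1 reaches half of its change at 59% of that stretch. I leave those two as they stand.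

Now I go past the top and look at the same two contacts again, on the product side. 77% into the stretch of the path in which the bonds change, the electronic energy at B3LYP-D3(BJ)/def2-SVP in the gas phase stands at 1.6 kcal/mol above the complex of the two partners; C2-C3 is 1.82 Å long (bond order 0.78), O7-C1 is 1.82 Å long (0.71).

The last question is the height of the climb. The path's own level yields a 12.9 kcal/mol barrier in electronic energy above the complex of the two partners at B3LYP-D3(BJ)/def2-SVP in the gas phase. On the same geometries, the second level returns a 16.2 kcal/mol barrier in electronic energy above the complex of the two partners at ωB97M-V/def2-TZVP//B3LYP-D3(BJ)/def2-SVP in the gas phase.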